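What does exchanging the trifluoromethyl group for a difluoromethyl group on the alkyne change in its ring closure with `C/[N:8]=[N+:7](\C)[N-:9]C(=O)CC#N`?

As drawn, the alkyne `[CH:1]#[C:5]C(F)(F)F` carries the trifluoromethyl group on C5 and a hydrogen on C1. In `[CH:1]#[C:5]C(F)F` the same carbon C5 carries the difluoromethyl group, with one hydrogen standing where a fluorine stood. The nitrogen chain has a methyl group on N8, a methyl group on N7 and the cyanoacetyl group on N9. Two bonds form, N8-C5 and N9-C1, so a five-membered ring closes with N7 in it. The varied group thus sits directly on an atom that gains a bond, and C1, the other carbon that gains one, is its neighbour.

Three questions are open. How high is the barrier in each member? How far has each new bond come at the transition state, and what charge sits on C5? Where does the step end?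

Barriers are counted from the separated molecules; unless something else is named they are given in electronic energy, in the gas phase, at ωB97M-V/def2-TZVP//B3LYP-D3(BJ)/def2-SVP. For the exchange of the group on C5, from the trifluoromethyl member to the difluoromethyl member the barrier in electronic energy above the separated molecules at ωB97M-V/def2-TZVP//B3LYP-D3(BJ)/def2-SVP in the gas phase goes up by 1.7 kcal/mol, from 6.7 kcal/mol to 8.4 kcal/mol.

Now the transition states. The charges are IAO charges and the bond orders are of Wiberg's kind, in the IAO basis, at B3LYP-D3(BJ)/def2-SVP. In the calculation, the transition state is early in both members. The bond at the changed carbon, N8-C5, comes up for inspection, then N9-C1 at the other alkyne carbon. Taken bond by bond, N9-C1 and N8-C5 are about equally far along at the transition state of the trifluoromethyl member. Set side by side, the two members are about the same in the share of its change in bond order that N8-C5 has made, the share of its change in bond order that N9-C1 has made, the charge on N8, the charge on N9 and the charge on C1, all at the transition state.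

The atom that carries the varied group remains. The trifluoromethyl member has C5 with a charge of -0.12 e at the transition state of the trifluoromethyl member, and the difluoromethyl member has C5 with a charge of -0.10 e at the transition state of the difluoromethyl member.

The rings as drawn in `C[N:8]1[C:5](C(F)(F)F)=[CH:1][N:9](C(=O)CC#N)[N:7]1C` and `C[N:8]1[C:5](C(F)F)=[CH:1][N:9](C(=O)CC#N)[N:7]1C` keep a double bond between C5 and C1, and N8-N7 drops to a single bond. For the end of the step, the reaction energy in electronic energy between the separate, relaxed molecules of the two sides at ωB97M-V/def2-TZVP//B3LYP-D3(BJ)/def2-SVP in the gas phase for the trifluoromethyl member, -65.6 kcal/mol, and that for the difluoromethyl member, -64.8 kcal/mol, are about the same.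

One other pair of barriers remains, and the barrier in electronic energy above the separated molecules at B3LYP-D3(BJ)/def2-SVP in the gas phase for the difluoromethyl member, 2.5 kcal/mol, is higher than that for the trifluoromethyl member, 1.0 kcal/mol.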